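The step as drawn is `O=c1[nH]c(=O)c(cn1[C@H]1[CH2:8][C@@H:7]([O:3][C:6](=[O:4])C)[C@H](CN)C1)C>>C[C:6](=[O:3])[OH:4].c1n(c([nH]c(c1C)=O)=O)[C@H]1[CH:8]=[CH:7][C@@H](C1)CN`. On first sight of these structures, the forecaster reasoned that the carbonyl oxygen O4 should pull H8 off the neighbouring ring carbon C8 in a cyclic transition state. The drawing shows a loss of acetic acid from an acetate. The reactant has a five-membered carbon ring. The acetate stands on C7, H8 on C8, the nucleobase on the ring carbon next to C8 and the aminomethyl group on the ring carbon next to C7. O4-H8 forms, while O3-C7 and C8-H8 break. C7-C8 turns into a double bond, C6-O4 becomes single and C6-O3 becomes double.

The forecaster judged that such a step would be costly in the gas phase, where charge separation should find no support. It expected C7 to carry some cationic character and the acetate some anionic character. The forecaster reasoned that the ring should help by bringing the acetate close to a cis hydrogen on C8 at small cost. A secondary carbon at C7 should also stabilise the developing positive charge better than a primary one. The forecaster thought the new ring double bond would gain little, and that the nucleobase nitrogen should slightly disfavour cationic build-up. The forecaster judged the aminomethyl group to have a small net effect. The forecaster reasoned that a purely electronic barrier would miss the lowering from zero-point loss of the stretching carbon-hydrogen mode. The forecaster expected H8 to lie roughly central between C8 and O4. It expected C8-H8 to be slightly longer than O4-H8, because the polarised transition state should have a basic carboxylate-like oxygen.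

OrbMol v2 (a neural network potential) produced both geometries and energies. The potential approximates ωB97M-V with def2-TZVPD. Every electronic energy includes a correction from a small network trained on like steps at the potential's target DFT level. Values are gas-phase electronic energy, counted from the minimum at the start of the path. The loss of acetic acid from this acetate has a 46.8 kcal/mol barrier. The blind forecast of 48.0 kcal/mol for the barrier proved 1.2 kcal/mol too high. For the step as a whole, the calculation adds an energy of reaction of 9.4 kcal/mol, from the first minimum to the last, where the products remain together as one complex. The barrier rests on a single starting conformer.

The geometry comes next, with the ring carbon and its oxygen substituent. The bond between them shows O3-C7 of length 1.45 Å at the start of the path and an O3-C7 distance of 2.05 Å in the transition structure. The Wiberg bond orders were taken from GFN2-xTB. Around the acetate carbon C6, the saddle point structure has a C6-O3 bond order of 1.50 at the saddle point and a C6-O4 bond order of 1.40. The ring bond and the bond to the acetate oxygen appear with a C7-C8 bond order of 1.38 and an O3-C7 bond order of 0.28. The two bonds to H8 appear with a C8-H8 bond order of 0.46 and an O4-H8 bond order of 0.34.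

The distances around H8 remain. On the carbon side stand a C8-H8 distance of 1.09 Å in the path's first minimum and a C8-H8 distance of 1.31 Å at the saddle. The forecast of 1.33 Å for C8-H8 turned out 0.02 Å too long. On the oxygen side stand an O4-H8 distance of 0.98 Å at the product end and an O4-H8 distance of 1.33 Å at the saddle point. The forecast of 1.28 Å for O4-H8 turned out 0.05 Å too short. Zero-point energy is missing from the electronic energies, while a hydrogen moves in this step.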